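Two bonds have to be made in `[N-:1]=[N+:9]=[O:7].CCOC(=O)/[CH:4]=[CH:8]/C>>CCOC(=O)[C@H:4]1[O:7][N:9]=[N:1][C@@H:8]1C`: O7-C4 and N1-C8. No bond has to be broken outright as the structures are drawn; C4-C8 drops to a single bond and O7-N9 drops to a single bond. In nitrous oxide, `[N-:1]=[N+:9]=[O:7]`, N9 stands in the middle of a chain of three atoms, with the terminal atoms N1 and O7 on either side; N9 bears the formal positive charge and N1 the formal negative charge. In the alkene, `CCOC(=O)/[CH:4]=[CH:8]/C`, C4 carries the ester group and C8 the methyl group, each with one hydrogen, and the two groups are drawn trans across the double bond. O7 attaches to C4 and N1 attaches to C8, so the two ends of the chain of three atoms bridge the two alkene carbons. The result is `CCOC(=O)[C@H:4]1[O:7][N:9]=[N:1][C@@H:8]1C`, a ring of five atoms running C4, O7, N9, N1, C8 and back to C4, with a double bond between N1 and N9 and every formal charge gone. Both C4 and C8 go from three neighbours to four, and both are stereocentres as drawn; O7 and N1 each go from one neighbour to two, while N9 keeps two. The step drawn here, read from left to right, is a 1,3-dipolar cycloaddition of nitrous oxide to an alkene.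

The structures alone leave open how high the path climbs and where on it the transition state lies. What follows is electronic energy at B3LYP-D3(BJ)/def2-SVP in the gas phase wherever nothing else is named, with each barrier counted from the complex of the two partners. The charges are IAO charges and the bond orders are of Wiberg's kind, in the IAO basis. The path has a single stage. Where does the transition state lie? The transition state lies at 47% of the stretch of the path in which the bonds change. For the pairs O7 with C4 and N1 with C8, at 47% of the stretch of the path in which the bonds change the electronic energy at B3LYP-D3(BJ)/def2-SVP in the gas phase is 30.1 kcal/mol above the complex of the two partners, with O7-C4 at 2.10 Å (bond order 0.33), N1-C8 at 1.92 Å (0.48). How high is the barrier? The calculation gives a 30.1 kcal/mol barrier in electronic energy above the complex of the two partners at B3LYP-D3(BJ)/def2-SVP in the gas phase. Beside it stands a 33.7 kcal/mol barrier in electronic energy above the complex of the two partners at ωB97M-V/def2-TZVP//B3LYP-D3(BJ)/def2-SVP in the gas phase. How far have the bond changes come at the transition state? Judged by how far the bond changes have come at the transition state, 43% on average (under 40% early, over 60% late), the transition state is central; the per cent of the stretch says where it lies on the way, which is another measure. The optimised structure of the transition state is s-cis: the non-reacting carbonyl group on C4 has its oxygen on the same side of its bond to C4 as the double bond C4-C8.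

The bonds to read once more are O7-C4 and N1-C8: at 99% of the stretch of the path in which the bonds change the electronic energy at B3LYP-D3(BJ)/def2-SVP in the gas phase is 6.2 kcal/mol above the complex of the two partners, with O7-C4 at 1.55 Å (bond order 0.85), N1-C8 at 1.51 Å (0.94). The point at 99% of that stretch is not the path's end: its energy stands 3.5 kcal/mol above the minimum at the product end of the path. The calculation finds a reaction energy of 2.7 kcal/mol in electronic energy between the minima at the two ends of the path at B3LYP-D3(BJ)/def2-SVP in the gas phase. This step's reaction energy is better taken from ωB97M-V/def2-TZVP, which on the same geometries gives -4.0 kcal/mol. Whether the step is uphill or downhill therefore depends on the level.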